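What do the drawn structures alone say? In `CO[CH:7]=[CH2:1]` the alkene carbon C7 bears a methoxy group, and C1 is the unsubstituted methylene end. In `C[NH:8][C:6](C)(C)[NH2:5]` the carbon C6 bears two methyl groups and two nitrogens: N8, which has a methyl group, and N5, a primary amino nitrogen to which H5 is bonded. The products are `C[C:6](C)=[NH:5]` and `CO[CH:7]([CH3:1])[NH:8]C`. Setting the two sides next to each other, H5-C1 forms and N8-C7 forms, while N5-H5 breaks and C6-N8 breaks. C6-N5 rises to a double bond and C7-C1 drops to a single bond. The reacting atoms form a ring of six atoms at the saddle point.

What would one guess with no number at hand? The forecaster reasoned that the methoxy group makes C1 the electron-rich end of the alkene, so that C1 should accept H5 readily. It reasoned that oxygen would stabilise positive charge at C7. The forecaster therefore expected H5-C1 to be further along than N5-H5 at the saddle point, and it expected N5-H5 to be stretched beyond its middle while H5 sits close to C1. The forecaster thought the methoxy, the two methyl groups on C6 and the methyl on N8 should all keep the barrier down.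

Bond orders (Wiberg, IAO basis) and IAO charges are ours, at B3LYP-D3(BJ)/def2-SVP on the geometries of the RGD1 data set. The saddle point and the energies are that set's own: electronic energies at B3LYP-D3/TZVP in the gas phase, each side as the set optimised it, each molecule on its own. The set assigned the saddle point to this reaction with a trained classifier, and it reports no path followed from it at a DFT level.

How long are the four bonds at the saddle point? The optimised structure has H5-C1 at 1.74 Å and N8-C7 at 1.56 Å and N5-H5 at 1.13 Å and C6-N8 at 1.78 Å at the transition state. For the new bond to carbon, the forecast of 1.35 Å for H5-C1 was 0.39 Å too short. The forecast of 1.30 Å for N5-H5 was 0.17 Å too long.

How far has each bond come? On the hydrogen side, H5-C1 has made 29% of its change in bond order, and N5-H5 has made 31% of its change in bond order. As to these two bonds set against each other, the blind forecast that H5-C1 would be further along than N5-H5 at the transition state stays open: the calculation does not settle it. On the nitrogen side, N8-C7 has made 83% of its change in bond order at the transition state, and C6-N8 has made 36% of its change in bond order. Among the two forming bonds, at the transition state, N8-C7 is further along than H5-C1. Where does the saddle point stand as a whole? On average the four forming and breaking bonds stand at 45% of their change in bond order at the transition state, and this is a central transition state.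

How high is the climb? The calculation finds a barrier of 44.9 kcal/mol above the separate reactants. On this height, the blind forecast of 32.0 kcal/mol for the barrier was 12.9 kcal/mol too low. How do the two sides compare? Between them lies a -9.8 kcal/mol reaction energy. The way back has a reverse barrier above the separate products that comes to 54.7 kcal/mol.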